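Take the molecule you asked about: `c1(C)nc(n2n[c:3]([CH3:6])[c:4](-[c:2]3[c:10]([O:8]C)cc(OC)c[c:9]3[CH3:1])[c:7]2[n:5]1)NC1CCC1`

Begin at the methoxy group on the benzene ring, the one opposite C2. Walk round the ring to C2, and the single bond C2-C4 carries you into the partner, a fused bicycle. C4 lies in its five-membered ring, together with C3, a pair of ring nitrogens and C7; the six-membered ring shares C7 and a nitrogen with it, and holds N5, a methyl group and a cyclobutylamino group. That bond C2-C4 is the moving part. The step is a biaryl-type turn through the plane. Of the four atoms beside the axis, C3 bears a methyl group, C7 belongs to a fused ring, C9 bears a methyl group and C10 bears a methoxy group. Behind the structures and energies stands OrbMol v2, which is a neural network potential.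

The forecaster, seeing only the drawing and the motion, judged that both groups flanking C2 had to avoid the methyl on C3 and N5, and placed the rings almost at right angles. Conjugation across the bond seemed too weak to compete, and the methoxy oxygen and N5 offered no real attraction, while the uneven surroundings tipped the twist a little off square. In the flat form, the forecaster pressed the methoxy oxygen against the methyl on C3, and the methyl on C9 against the C7 edge and the lone pair of N5. That pairing looked the gentler passage, for it spared methyl meeting methyl and oxygen meeting a lone pair. The five-membered ring splayed its substituents outward, and the forecaster also allowed for the bond stretching and the rings bending out of plane. Even so, contacts at both edges at once argued for a substantial barrier, though one well below that of a biaryl packed with large groups on all sides.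

Now follow the calculated path. The twist about C2-C4 moves from about 60° through 5° at the top of the barrier to about 60°. The guess of 83° for the twist at the start was about 23° too wide. In the flat form C9 lines up with C7, and C10 with C3. At the top of the barrier, where C9 meets C7, H1···N5 is down to 2.37 Å, and where C10 passes C3, the nearest approach is O8···H6 at 2.30 Å. At the top of the barrier the torsion C9-C2-C4-C3 comes to 173°. At the top of the barrier C2-C4 is 1.50 Å; it is 1.47 Å in the starting form and 1.47 Å in the final form. The angle C10-C2-C4 passes from 120° through 121° at the top of the barrier to 120°.

How tall is the hill for this turn? Gas-phase electronic energy is meant, counted from the starting form. The path climbs a 26.1 kcal/mol barrier. The path was traced from a single starting conformer. On the barrier the forecaster offered 19.0 kcal/mol, which is 7.1 kcal/mol too low. The potential approximates ωB97M-V/def2-TZVPD. The end minus the start is 0.1 kcal/mol, too little to call one the lower. Only this passage was computed, not the one that brings C9 past C3.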